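Take the structures as drawn, `Fc1ccc([C:1]#[N+:3][N-:8][C:6](c2ccccc2)=[O:4])cc1>>Fc1ccc(-[c:1]2[o:4][c:6](-c3ccccc3)[n:8][n:3]2)cc1`: a para-fluorophenyl group sits on C1 and a plain phenyl group sits on C6. As drawn, from left to right, this step is a ring closure of an N-acyl nitrile imine to a 1,3,4-oxadiazole.

The chain between those two carbons runs C1, N3, N8, C6, and O4 is the carbonyl oxygen on C6. In the reactant, C1 has a triple bond to N3, and the para-fluorophenyl ring is its one other neighbour. N3 has a formal plus charge and two neighbours, C1 and N8. N8 has a formal minus charge and is bonded to N3 and to C6, with no hydrogen on it. C6 is the carbonyl carbon of a benzoyl group: it has a double bond to O4, a single bond to N8, and the phenyl ring. The molecule is neutral overall, with its two formal charges on neighbouring nitrogens.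

The change happens within one molecule: reactant and product hold the same atoms. O4 becomes bonded to C1, and C1-O4 is the new bond that closes the ring. C6-O4 drops to a single bond. N8-C6 rises to a double bond. C1-N3, a triple bond as drawn in the reactant, is a double bond as drawn in the product. The product carries no formal charges and has a new five-membered ring of O4, C1, N3, N8 and C6, with the para-fluorophenyl group on C1 and the phenyl group on C6.

Barriers from the reactant at its lowest located minimum, in electronic energy, in the gas phase, on geometries optimised at B3LYP-D3(BJ)/def2-SVP. The barrier of this step: 8.2 kcal/mol at M06-2X/def2-TZVP; 5.0 kcal/mol at ωB97M-V/def2-TZVP; the move, -3.2 kcal/mol. The 49 steps of its class computed alike show -3.3 kcal/mol in the median for that change, eight of ten between -3.6 kcal/mol and -3.2 kcal/mol: this step lies at the upper edge of that span. A next step of this class computed alike: its barrier at M06-2X/def2-TZVP plus the class's median, give or take 0.3 kcal/mol, is what to expect at ωB97M-V/def2-TZVP: it held in eight of ten or more of these steps. For this step the sum is 4.9 kcal/mol and the barrier at ωB97M-V/def2-TZVP 5.0 kcal/mol: 0.1 kcal/mol apart, within the allowance; with nothing added the two barriers lie 3.2 kcal/mol apart; this step is itself among the 49 steps counted.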